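`C[CH:8]=[O:5].C/[CH:9]=[CH:3]\N`

Two bonds have to be made: C8-C9 forms between the two carbon atoms, and O5-C3 forms between the oxygen atom and the carbon that bears the amino group. Two bonds pay for them. C8-O5 drops to a single bond, and C3-C9 drops to a single bond.

What are the partners? The carbonyl compound is `C[CH:8]=[O:5]`, with a methyl group on C8. The alkene is `C/[CH:9]=[CH:3]\N`, with a methyl group on C9 and the amino group on C3. The product `C[CH:8]1[O:5][CH:3](N)[CH:9]1C` has C8, O5, C3 and C9 joined in a ring, and each of its three carbon atoms keeps the group it brought along.

What does the saddle point look like? The reacting atoms C8, O5, C3 and C9 form a ring of four atoms there. This saddle point and the minima on both sides of it were optimised at B3LYP-D3(BJ)/def2-SVP in the gas phase. Every other level named below is a single point on those structures.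

From where is the climb counted, and in which kind of energy? In what comes next, barriers are counted from the separated molecules; unless something else is named they are given in electronic energy, in the gas phase, at B3LYP-D3(BJ)/def2-SVP.

How high is the barrier at the level of the geometries? The calculation gives a 35.2 kcal/mol barrier in electronic energy above the separated molecules at B3LYP-D3(BJ)/def2-SVP in the gas phase.

What does each of the other levels make of the same climb? The calculation gives a 41.0 kcal/mol barrier in electronic energy above the separated molecules at B3LYP/def2-SVP//B3LYP-D3(BJ)/def2-SVP in the gas phase. Next comes a 35.9 kcal/mol barrier in electronic energy above the separated molecules at M06-2X/def2-TZVP//B3LYP-D3(BJ)/def2-SVP in the gas phase. The third single point gives a 35.2 kcal/mol barrier in electronic energy above the separated molecules at ωB97M-V/def2-TZVP//B3LYP-D3(BJ)/def2-SVP in the gas phase.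

How far does each of these stand from the value at the level of the geometries? The levels are taken in the same order as above. According to the calculation, in electronic energy in the gas phase, the change from B3LYP-D3(BJ)/def2-SVP to B3LYP/def2-SVP//B3LYP-D3(BJ)/def2-SVP raises the barrier, counted from the separated molecules, by 5.9 kcal/mol.

And the two levels with the other basis set? For one of them, in electronic energy in the gas phase, the change from B3LYP-D3(BJ)/def2-SVP to M06-2X/def2-TZVP//B3LYP-D3(BJ)/def2-SVP moves the barrier, counted from the separated molecules, by 0.7 kcal/mol, which counts as about the same. For the other, in electronic energy in the gas phase, the change from B3LYP-D3(BJ)/def2-SVP to ωB97M-V/def2-TZVP//B3LYP-D3(BJ)/def2-SVP moves the barrier, counted from the separated molecules, by 0.0 kcal/mol, which counts as about the same.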